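How high is the barrier for this ring to open and give off carbon monoxide?

Start with the groups at the reacting atoms, as the reaction is drawn: `CCC(=O)c1ccccc1[C:1]1=[CH:8][C:3](=[O:7])[C:6](=[O:4])[O:10]1>>CCC(=O)c1ccccc1[C:1]([CH:8]=[C:3]=[O:7])=[O:10].[C-:6]#[O+:4]`. The step drawn here, read from left to right, is a loss of carbon monoxide from a furan-2,3-dione to an alpha-oxoketene.

The reactant is built on a five-membered ring of four carbons and one oxygen, running C1, C8, C3, C6, O10 and back to C1. C1 carries a benzene ring, and the neighbouring carbon of that benzene ring carries a propanoyl group, a ketone with an ethyl end. C1 is also joined to the ring oxygen O10 and, by a double bond, to C8. C8 bears one hydrogen beyond its two ring neighbours. C3 is a carbonyl carbon, with O7 as its oxygen. C6 is a second carbonyl carbon, with O4 as its oxygen, and it stands between C3 and O10, so O10, C6 and O4 make up an ester group within the ring. The two carbonyl carbons C3 and C6 are bonded directly to each other.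

Now the changes, read across the arrow. O10-C6 breaks and C6-C3 breaks, and these are the two single bonds that hold C6 in the ring. C6 and O4 come away as carbon monoxide: C6-O4, a double bond in the reactant, is drawn as a triple bond in that product, with a formal negative charge on C6 and a formal positive charge on O4. What remains is an open chain. O10-C1 rises to a double bond, so C1 is now a ketone carbon bearing the benzene ring. C8-C1 drops to a single bond and C3-C8 rises to a double bond, so C3 now bears two double bonds, one to C8 and one to O7, as the ketene end of the chain. C3-O7 is drawn as a double bond on both sides. The benzene ring and the propanoyl group hold no bond that changes.

Counted from the reactant at its lowest located minimum; in this class one molecule passes through the saddle point; all at B3LYP-D3(BJ)/def2-SVP, geometries and harmonic frequencies too, as an ideal gas at 298.15 K and 1 atm. Added here are the changes in zero-point energy and thermal enthalpy and the entropy term, which is minus the temperature times the change in entropy. 28.1 kcal/mol in electronic energy, 24.7 kcal/mol in free energy: a correction of -3.4 kcal/mol. One molecule keeps its translation and nearly all its rotation: the entropy term alone comes to -1.5 kcal/mol. 313 reactions of the class are counted: their median correction is -4.0 kcal/mol, and four of five run from -4.5 kcal/mol to -3.2 kcal/mol; here it lies inside that range. A margin of 0.8 kcal/mol around the electronic barrier less 4.0 kcal/mol took in at least four in five of these reactions: keep it for a further reaction. For this reaction the median correction gives 24.1 kcal/mol, the computed barrier 24.7 kcal/mol: a gap of 0.6 kcal/mol, inside the margin.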